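`Cl[C:6]#[N+:4][O-:2].CC[C:9]#[C:7]C>>CC[c:9]1[c:6](Cl)[n:4][o:2][c:7]1C`

`C[C:6]#[N+:4][O-:2].CC[C:9]#[C:7]C>>CC[c:9]1[c:6](C)[n:4][o:2][c:7]1C`

The pair shown is made of two reactions of a single class: from left to right as drawn, a 1,3-dipolar cycloaddition of a nitrile oxide to an alkyne each time.

One group changes between the two drawings: the chloro member carries a chlorine on C6, and the methyl member carries a methyl group there. On the left-hand side of each reaction stand two molecules. One is a nitrile oxide, in which O2 is bonded to N4, N4 is triply bonded to C6, and N4 and O2 carry formal charges. The other is an alkyne, with its triple bond between C7 and C9, a methyl group on C7 and an ethyl group on C9. The right-hand side holds one molecule, with a five-membered ring of O2, N4, C6, C9 and C7. Two bonds form in both reactions: C6-C9 and O2-C7. The formal charges and both triple bonds are gone on the right-hand side, where C6-N4 and C9-C7 are drawn as ring bonds. The changed group stands on C6 on both sides, directly on an atom whose bonds change: C6 is one end of the new bond to C9 and of the bond to N4.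

Which member has the lower, that is the more negative, reaction energy is said only for differences above 1.0 kcal/mol; right-hand side less left-hand side, taken between the separate, relaxed molecules of the two sides: that is either member's reaction energy; only the level changes; the reaction energies stay electronic and in the gas phase; the four numbers rest on the structures optimised at B3LYP-D3(BJ)/def2-SVP.

Taken at B3LYP/def2-SVP, the reaction energy is -84.6 kcal/mol in the chloro member's case and -72.3 kcal/mol in the methyl member's: the chloro member is lower in reaction energy by 12.3 kcal/mol.

At B3LYP-D3(BJ)/def2-SVP, -91.5 kcal/mol is computed as the reaction energy of the chloro member, -79.3 kcal/mol as that of the methyl member; the two differ by 12.2 kcal/mol, with the chloro member the lower.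

The difference, the methyl member's reaction energy less the chloro member's, is itself a reaction energy: that of a formal exchange, the methyl member's reaction run forwards and the chloro member's run backwards.

As the level changes, the chloro member's reaction energy shifts by -6.9 kcal/mol, the methyl member's by -7.0 kcal/mol; the difference between the two changes by 0.1 kcal/mol, from +12.3 kcal/mol to +12.2 kcal/mol.

For this class the count runs over 101 pairs, which draw on 82 reactions: the median shift of a reaction energy is 6.1 kcal/mol in size, the median change of a difference 0.4 kcal/mol; eight in ten differences change by 1.1 kcal/mol or less; of 61 pairs with a lower member at B3LYP/def2-SVP, that member is still the lower at B3LYP-D3(BJ)/def2-SVP in 53, the other one in none, and the call is too close in 8; this pair was itself counted.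

For one more pair from the class, no correction is applied: the difference at B3LYP/def2-SVP is taken over at B3LYP-D3(BJ)/def2-SVP, and eight times out of ten that misses by 1.1 kcal/mol or less; of the 61 ranked pairs the ranking survives in 53; single reaction energies are shifted at least twice as much, 6.1 kcal/mol against 0.4 kcal/mol in the median; the 1.1 kcal/mol reflects how the differences scatter, not how accurate either level is.

This pair's own difference changes by 0.1 kcal/mol between the two settings, within the rule's 1.1 kcal/mol; the ranking is the same both times: the chloro member lies lower at B3LYP/def2-SVP and at B3LYP-D3(BJ)/def2-SVP.

How often such an estimate holds was counted on some computed cases of the class; for further cases it may hold less often.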